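How does the silicon get from carbon to oxygen in `CC(C)C[C:2](=[O:3])[Si:7](C)(C)C>>CC(C)C[C:2][O:3][Si:7](C)(C)C`?

Start with the bonds: Si7-O3 has to form and Si7-C2 has to break, both in the same step. As drawn, from left to right, this step is a 1,2-shift of silicon from carbon to oxygen in an acylsilane. In the reactant, C2 is a carbonyl carbon with three partners: O3 through a double bond, Si7 through a single bond, and the methylene carbon of an isobutyl chain through a single bond. That methylene carbon leads on to a carbon bearing two methyl groups. Si7 carries three methyl groups beside its bond to C2, and O3 is bonded to C2 alone. Neither structure carries a formal charge on any atom. Si7 passes from C2 to O3, taking its methyl groups with it, and C2-O3 drops to a single bond. In the product, O3 stands between C2 and Si7, with a single bond to each. C2 now has two bonds, one to O3 and one to the methylene carbon, which makes the product a neutral carbene with a silyloxy group on the carbene carbon.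

Every barrier is taken from the reactant at its lowest located minimum; every barrier here is an electronic energy at B3LYP-D3(BJ)/def2-SVP; every structure stays as optimised in the gas phase; a solvent model changes the energy alone. For this step the calculation gives a barrier of 37.0 kcal/mol in the gas phase and of 37.8 kcal/mol in a conductor-like polarizable continuum model of toluene, a shift of +0.8 kcal/mol with the change of medium. Taking the 105 counted steps of the class together, this change of medium moves the barrier by +0.5 kcal/mol in the median; +0.1 kcal/mol to +0.9 kcal/mol covers eight of ten steps; this step, itself counted, lies within that span. For a further step that belongs to this class, add 0.5 kcal/mol to its barrier in the gas phase to estimate the one in the conductor-like model of toluene, plus or minus 0.4 kcal/mol, the span's greatest distance from the median; the margin speaks of the shift alone and leaves open whether the continuum model is right; with 0.4 kcal/mol of margin on 0.5 kcal/mol, eight cases of ten share the sign of the shift, while its size runs from +0.1 kcal/mol to +0.9 kcal/mol. This step's barrier by the rule is 37.0 kcal/mol plus 0.5 kcal/mol, which is 37.5 kcal/mol, beside 37.8 kcal/mol computed in the conductor-like model of toluene, so that 0.3 kcal/mol lies between the two, inside the margin; the barrier in the gas phase, left as it is, lies 0.8 kcal/mol from the value computed in the conductor-like model of toluene. With the geometries unchanged, a better level, ωB97M-V/def2-TZVP, gives this step a gas-phase barrier of 29.8 kcal/mol.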